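How far does a forecast made from the structures alone get for this step: `O=S(=O)(c1ccccc1)[C:1]([CH:9]=[CH2:4])=[CH2:7].N#C[C:2]#[CH:3]>>N#C[C:2]1=[CH:3][CH2:4][CH:9]=[C:1](S(=O)(=O)c2ccccc2)[CH2:7]1`?

The forecaster reasoned that the cyano group would drain electron density from the triple bond and make C3 the most electrophilic carbon there. It thought the sulfonyl group on C1 would deactivate the diene somewhat toward an electron-poor alkyne. The forecaster assumed that the same group would get in the way near C7. It concluded that C4-C3 should be the shorter bond at the transition state and that C7-C2 should be the longer one. For the barrier, the forecaster reasoned that an alkyne would demand somewhat more activation than a comparable alkene; it also reasoned that the diene would not be electron-rich and that this should push its estimate upward. The forecaster judged that the partial advancement of the shorter bond should make the transition state central.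

Before any number, read the drawing with me. C1 bears the sulfonyl group and stands inside the four-carbon chain C7, C1, C9, C4. C2 bears the cyano group, and C3 is the alkyne carbon with the hydrogen. The bonds that form are C4-C3 and C7-C2, so a ring of six atoms closes. Inside the old chain, C9-C1 rises to a double bond, while C4-C9 and C1-C7 each drop to a single bond; in the alkyne, C3-C2 drops from a triple to a double bond. Keep your eye on those bonds as we go.

Now let us see what the calculation makes of it. As drawn, from left to right, this step is a Diels-Alder reaction with an alkyne as the dienophile. Partner A is `[CH2:4]=[CH:9][C:1](=[CH2:7])S(=O)(=O)c1ccccc1`, which bears C1, C4, C7 and C9, and partner B is `[CH:3]#[C:2]C#N`, which bears C2 and C3. Along the path the bonds change in one stage. We can look straight at the saddle point, which has a single imaginary frequency of 446i cm-1. Of the stretching of the two forming bonds in the imaginary mode, C4-C3 makes up 60%.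

Begin with the distance from C4 to C3. The optimised structure has C4-C3 measuring 2.17 Å at the transition state. The forecast of 2.15 Å for C4-C3 is 0.02 Å shorter than the calculated value and counts as a hit. Now turn to the other forming bond. At the same point the geometry shows C7-C2 measuring 2.48 Å. The forecast of 2.45 Å for C7-C2 is 0.03 Å shorter than the calculated value and counts as a hit. To see where these two distances are headed, set beside them C4-C3 measuring 1.50 Å at the product end of the path and C7-C2 measuring 1.51 Å.

Distances are one measure and bond orders are another. Ask next how far the bonding has moved at the saddle point. To answer that, the bond orders are of Wiberg's kind, in the IAO basis and the charges are IAO charges, at B3LYP-D3(BJ)/def2-SVP. The two new bonds stand at C4-C3 with a bond order of 0.35 at the transition state and C7-C2 with a bond order of 0.21. Among the bonds already there, the structure has C9-C1 with a bond order of 1.29, C4-C9 with a bond order of 1.54 and C1-C7 with a bond order of 1.61. The alkyne carbons show C3-C2 with a bond order of 2.40. C4-C3 has covered 33% of the way to its product bond order, and C7-C2 has covered 21% of the way to its product bond order. The two forming bonds have made 27% of their change in bond order on average, with a synchronicity of 0.77 at the transition state. The blind forecast that the transition state would be central does not hold: the saddle point is early.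

Read each charge beside the same atom's charge in the reactant. On partner A, compare -0.27 e on C4 at the reactant end of the path with -0.24 e on C4 at the transition state. On partner B, compare -0.11 e on C3 at the reactant end of the path with -0.14 e on C3 at the transition state.

Then come the energies, the part you have been waiting for. Here the level is ωB97M-V/def2-TZVP//B3LYP-D3(BJ)/def2-SVP in the gas phase, energies are told in electronic energy and a barrier is measured from the separated molecules, save where something else is named. Which pair of frontier orbitals lies closer in energy? Partner A has the HOMO of partner A at -7.2 eV at B3LYP-D3(BJ)/def2-SVP and the LUMO of partner A at -1.8 eV at B3LYP-D3(BJ)/def2-SVP. Partner B has the HOMO of partner B at -8.6 eV at B3LYP-D3(BJ)/def2-SVP and the LUMO of partner B at -1.7 eV at B3LYP-D3(BJ)/def2-SVP. Across the two partners, the gap from the HOMO of partner B to the LUMO of partner A at B3LYP-D3(BJ)/def2-SVP, 6.8 eV, is larger than the gap from the HOMO of partner A to the LUMO of partner B at B3LYP-D3(BJ)/def2-SVP, 5.5 eV. For the whole step, the calculation arrives at a reaction energy of -72.0 kcal/mol at ωB97M-V/def2-TZVP//B3LYP-D3(BJ)/def2-SVP in the gas phase, in electronic energy, between the separate, relaxed molecules of the two sides.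

That leaves the question you probably care about most: how high is the pass? The climb comes out as a barrier of 16.3 kcal/mol at ωB97M-V/def2-TZVP//B3LYP-D3(BJ)/def2-SVP in the gas phase, in electronic energy, above the separated molecules. The blind forecast of 22.0 kcal/mol for the barrier in electronic energy above the separated molecules at ωB97M-V/def2-TZVP//B3LYP-D3(BJ)/def2-SVP in the gas phase lies 5.7 kcal/mol over the calculated value.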